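The ring of atoms in which the bonds change is traced on the reaction `COc1ccc([C:9]([O:7][CH2:2][CH:4]=[CH2:8])=[S:6])cc1>>COc1ccc([C:9](=[O:7])[S:6][CH2:8][CH:4]=[CH2:2])cc1`: at the saddle point it has six atoms, S6, C9, O7, C2, C4 and C8, in a boat. As drawn, from left to right, this step is a concerted [3,3] rearrangement of an O-allylic thiono compound to the S-allylic thiolo compound. In the reactant, C9 bears an aryl ring with a methoxy group para to C9, a double bond to S6 and a single bond to O7. O7 carries the allyl chain: C2 is a methylene carbon with two hydrogens, C4 is a methine carbon with one hydrogen, and C8 is the terminal methylene carbon, joined to C4 by a double bond. The sulfur atom and the terminal carbon are the pair that meet: S6-C8 forms. At the other end of the chain, O7-C2 breaks. On the carbon bearing the aryl ring, C9-O7 rises to a double bond and S6-C9 drops to a single bond. Within the chain, C2-C4 rises to a double bond and C4-C8 drops to a single bond. In the product, C9 bears O7 as a carbonyl oxygen, S6 bears the allyl chain through C8, now a methylene carbon, and C2 is the new terminal methylene carbon. The two barriers told here count from the reactant at its lowest located minimum; in this class one molecule passes through the saddle point; all at B3LYP-D3(BJ)/def2-SVP, geometries and harmonic frequencies too, as an ideal gas at 298.15 K and 1 atm. To reach a free energy of activation the electronic barrier is corrected for zero-point energy, for thermal enthalpy and, through minus the temperature times its change, for entropy. -0.6 kcal/mol: that is the correction of this step, whose barrier is 28.2 kcal/mol in electronic energy and 27.6 kcal/mol in free energy. 236 steps counted for the class: a median correction of -0.9 kcal/mol, four in five between -1.6 kcal/mol and -0.1 kcal/mol; this step's correction lies inside that range. On a further step of the class take 0.9 kcal/mol off the electronic barrier and keep a margin of 0.8 kcal/mol: that held in at least four of five counted steps. Here: 28.2 kcal/mol less 0.9 kcal/mol leaves 27.3 kcal/mol, against 27.6 kcal/mol computed: 0.3 kcal/mol apart, inside the margin.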